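The step as drawn is `CS[C:7]([O:6][C@@H:3](CC1OCCO1)[CH2:4]C)=[S:1]>>C/[CH:4]=[CH:3]/CC1OCCO1.CS[C:7](=[O:6])[SH:1]`. What sits on the reacting atoms? C3 carries O6, one hydrogen, C4 and a methylene that leads to a five-membered ring with two oxygen atoms. C4 carries a methyl group and H4. C7 carries O6, the thiocarbonyl sulfur S1 and a methylthio group.

Which bonds have to change? H4-S1 forms, while H4-C4 and C3-O6 break. C4-C3 rises to a double bond, O6-C7 rises to a double bond, and C7-S1 drops to a single bond. At the transition state the reacting atoms form a ring of six atoms.

As drawn, from left to right, this step is a Chugaev elimination.

What might one foresee from the structures alone? The forecaster reasoned that S1 would be a soft and weakly basic acceptor of H4. It thought the hydrogen transfer would be poorly favoured at the transition state. The forecaster expected partial charges there, with some positive character at C3 and some negative character on O6. The alkyl branch at C3 should stabilise that charge modestly. A disubstituted trans alkene should ease the transition state slightly, and the ring with two oxygens should act as a remote spectator. The forecaster concluded that the barrier would lie in the range it thought normal for such an elimination. The forecaster reasoned that exchanging a thiocarbonyl for a much stronger carbonyl would give a large driving force. It expected the step to release energy clearly.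

How high is the barrier? The setting, unless another is named: electronic energy, ωB97M-V/def2-TZVP//B3LYP-D3(BJ)/def2-SVP, the gas phase, with a barrier measured from the reactant at its lowest located minimum. For this saddle point the calculation arrives at a 41.8 kcal/mol barrier in electronic energy above the reactant at its lowest located minimum at ωB97M-V/def2-TZVP//B3LYP-D3(BJ)/def2-SVP in the gas phase. The blind forecast of 34.0 kcal/mol for the barrier in electronic energy above the reactant at its lowest located minimum at ωB97M-V/def2-TZVP//B3LYP-D3(BJ)/def2-SVP in the gas phase turned out 7.8 kcal/mol too low.

What happens to that number with other kinds of energy? Zero-point energy is the vibrational energy that a molecule keeps even in its lowest state. With that term the climb stands as a 37.4 kcal/mol barrier in electronic energy with zero-point energy above the reactant at its lowest located minimum at ωB97M-V/def2-TZVP//B3LYP-D3(BJ)/def2-SVP in the gas phase. Enthalpy gives a 37.8 kcal/mol barrier in enthalpy above the reactant at its lowest located minimum at ωB97M-V/def2-TZVP//B3LYP-D3(BJ)/def2-SVP in the gas phase. The harmonic treatment yields a 35.3 kcal/mol barrier in free energy (harmonic, 1 atm) above the reactant at its lowest located minimum at ωB97M-V/def2-TZVP//B3LYP-D3(BJ)/def2-SVP in the gas phase. Treating the low modes after Grimme yields a 36.2 kcal/mol barrier in free energy (low modes after Grimme, 1 atm) above the reactant at its lowest located minimum at ωB97M-V/def2-TZVP//B3LYP-D3(BJ)/def2-SVP in the gas phase. A change of standard state gives a 35.3 kcal/mol barrier in free energy (harmonic, 1 M) above the reactant at its lowest located minimum at ωB97M-V/def2-TZVP//B3LYP-D3(BJ)/def2-SVP in the gas phase and a 36.2 kcal/mol barrier in free energy (low modes after Grimme, 1 M) above the reactant at its lowest located minimum at ωB97M-V/def2-TZVP//B3LYP-D3(BJ)/def2-SVP in the gas phase.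

What do other functionals say on the same structures? Keeping the structures of the saddle point and of the minima on both sides as B3LYP-D3(BJ)/def2-SVP gave them, the barrier in electronic energy above the reactant at its lowest located minimum in the gas phase is 36.7 kcal/mol at B3LYP-D3(BJ)/def2-SVP, 42.9 kcal/mol at M06-2X/6-311+G(d,p), 36.8 kcal/mol at PBE0-D3(BJ)/def2-TZVP, 42.4 kcal/mol at ωB97X-D/def2-SVP and 41.8 kcal/mol at ωB97M-V/def2-TZVP. Against the geometry's own level, going from B3LYP-D3(BJ)/def2-SVP to M06-2X/6-311+G(d,p)//B3LYP-D3(BJ)/def2-SVP, in electronic energy in the gas phase, raises the barrier, counted from the reactant at its lowest located minimum, by 6.2 kcal/mol. Next, going from B3LYP-D3(BJ)/def2-SVP to ωB97X-D/def2-SVP//B3LYP-D3(BJ)/def2-SVP, in electronic energy in the gas phase, raises the barrier, counted from the reactant at its lowest located minimum, by 5.7 kcal/mol. For the remaining functional, going from B3LYP-D3(BJ)/def2-SVP to PBE0-D3(BJ)/def2-TZVP//B3LYP-D3(BJ)/def2-SVP, in electronic energy in the gas phase, moves the barrier, counted from the reactant at its lowest located minimum, by 0.1 kcal/mol: the two values count as about the same.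

And a surrounding medium? Going from the gas phase to a conductor-like polarizable continuum model of acetonitrile at B3LYP-D3(BJ)/def2-SVP, in electronic energy, lowers the barrier, counted from the reactant at its lowest located minimum, by 3.0 kcal/mol. Next, going from the gas phase to the SMD (solvation model based on density) continuum model of acetonitrile at B3LYP-D3(BJ)/def2-SVP, in electronic energy, lowers the barrier, counted from the reactant at its lowest located minimum, by 3.0 kcal/mol. For the other solvent, going from the gas phase to a conductor-like polarizable continuum model of toluene at B3LYP-D3(BJ)/def2-SVP, in electronic energy, lowers the barrier, counted from the reactant at its lowest located minimum, by 1.6 kcal/mol. Finally, going from the gas phase to the SMD (solvation model based on density) continuum model of toluene at B3LYP-D3(BJ)/def2-SVP, in electronic energy, lowers the barrier, counted from the reactant at its lowest located minimum, by 1.5 kcal/mol.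

Where does the step lead? The path has a 6.1 kcal/mol reaction energy in electronic energy between the minima at the two ends of the path at ωB97M-V/def2-TZVP//B3LYP-D3(BJ)/def2-SVP in the gas phase. The geometry's own level gives a 7.0 kcal/mol reaction energy in electronic energy between the minima at the two ends of the path at B3LYP-D3(BJ)/def2-SVP in the gas phase. The products have a 13.3 kcal/mol reaction energy in electronic energy between the separate, relaxed molecules of the two sides at ωB97M-V/def2-TZVP//B3LYP-D3(BJ)/def2-SVP in the gas phase. The blind forecast of -10.0 kcal/mol for the reaction energy in electronic energy between the separate, relaxed molecules of the two sides at ωB97M-V/def2-TZVP//B3LYP-D3(BJ)/def2-SVP in the gas phase turned out 23.3 kcal/mol too low.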